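Start with what the forecaster could see, and what it could not. It had the structures, the bonds that change, the level and the medium in front of it, and it had no number from the calculation. You are in the same seat now, so look at the drawing with me. Partner A is `[CH2:3]=O`, which bears H3 and C3, and partner B is `CC(C)(N)C1[CH:5]=[CH:4]C1`, which bears C4 and C5. The ring of partner B has four carbons, with a double bond between C4 and C5. A saturated ring carbon carries the side chain, a tertiary carbon with two methyl groups and an amino group.

What has to happen? C3-H3 breaks, C4-C3 forms, C5-H3 forms, and C4-C5 drops to a single bond. The reacting atoms make a ring of four atoms at the transition state.

What did the forecaster make of this? The forecaster reasoned that this would be a concerted four-center addition of a carbon-hydrogen bond across the ring alkene. It expected one tight cyclic transition state, with no catalyst or radical initiation to help. The forecaster argued that such a thermal addition would be orbitally unfavourable and intrinsically expensive. It judged that the ring and its side chain would modulate that cost only slightly. It guessed a single figure for the barrier from there. The forecaster expected C3-H3 to be stretched at the transition state and C4-C3 to be still long, and it guessed a length for each. It expected bond breaking and bond forming to stand about equally advanced, and that would put the transition state centrally.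

Now open the calculation. Energies are given in electronic energy at ωB97M-V/def2-TZVP//B3LYP-D3(BJ)/def2-SVP in the gas phase, unless something else is named, and a barrier is counted from the separated molecules. How high is the climb? On the geometries optimised at B3LYP-D3(BJ)/def2-SVP, the saddle point's and those of the minima on both sides, the barrier in electronic energy above the separated molecules in the gas phase comes to 41.7 kcal/mol at B3LYP-D3(BJ)/def2-SVP, 44.0 kcal/mol at M06-2X/def2-TZVP and 44.1 kcal/mol at ωB97M-V/def2-TZVP. The blind forecast of 55.0 kcal/mol for the barrier in electronic energy above the separated molecules at ωB97M-V/def2-TZVP//B3LYP-D3(BJ)/def2-SVP in the gas phase was 10.9 kcal/mol too high.

How is that cost shared between the partners? The electronic distortion energy of partner A at B3LYP-D3(BJ)/def2-SVP in the gas phase, 25.3 kcal/mol, is larger than that of partner B, 12.0 kcal/mol. At the saddle point the calculation has an electronic interaction energy of 4.3 kcal/mol between the two distorted partners at the transition state at B3LYP-D3(BJ)/def2-SVP in the gas phase.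

Which pair of frontier orbitals should you look at? For the two crossings, the gap from the HOMO of partner B to the LUMO of partner A at B3LYP-D3(BJ)/def2-SVP, 5.0 eV, is smaller than the gap from the HOMO of partner A to the LUMO of partner B at B3LYP-D3(BJ)/def2-SVP, 7.8 eV. Bond orders are Wiberg bond orders in the IAO basis and charges are IAO charges, at B3LYP-D3(BJ)/def2-SVP. On that footing, partner B has given up 0.19 e of charge at the transition state, and partner A has taken up 0.19 e of charge at the transition state. On the ring, the path starts with -0.13 e on C5 at the reactant end of the path and reaches -0.02 e on C5 at the transition state.

Now the lengths at the saddle point. Take the new carbon-carbon bond: the optimised structure has a C4-C3 distance of 1.77 Å. The forecast of 2.05 Å for C4-C3 was 0.28 Å too long. And the bond that has to break? The path opens with a C3-H3 distance of 1.12 Å at the reactant end of the path, and the saddle point has a C3-H3 distance of 1.24 Å at the transition state. The forecast of 1.45 Å for C3-H3 was 0.21 Å too long. The new bond to the hydrogen stands at a C5-H3 distance of 1.65 Å, and the path ends with a C5-H3 distance of 1.10 Å at the product end of the path.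

How far has each bond come? The saddle point carries a bond order of 0.61 for C4-C3 at the transition state, a bond order of 0.63 for C3-H3 and a bond order of 0.22 for C5-H3. The old double bond shows a bond order of 1.19 for C4-C5. Against the whole change from reactant to product, C4-C3 stands at 61% of its change in bond order. C3-H3 stands at 31% of its change in bond order. C5-H3 stands at 23% of its change in bond order. Put those side by side, and C4-C3 is further along than C5-H3 at the transition state. At the transition state, C3-H3 is less advanced than C4-C3. For these two bonds, breaking and forming are less evenly advanced than the forecaster expected. Follow the path itself, and along the path the bonds change in one stage. On average the three forming and breaking bonds stand at 38% of their change in bond order at the transition state. The blind forecast that the transition state would be central does not hold: the transition state is early.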